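Let us start with what the forecaster had on its desk. It could see the structures, the bonds that change, the level, the medium and what was being asked; it could see no number from the calculation. You get the same view now. Here is the step: `C/[CH:9]=[S+:1]/[O-:8].O=C(c1ccco1)[CH:7]=[CH2:2]>>C[C@H:9]1[S:1][O:8][C@H:7](C(=O)c2ccco2)[CH2:2]1`. The step drawn here, read from left to right, is a 1,3-dipolar cycloaddition of a sulfine (a thiocarbonyl oxide) to an alkene. Partner A is `C/[CH:9]=[S+:1]/[O-:8]`, which bears S1, O8 and C9, and partner B is `[CH2:2]=[CH:7]C(=O)c1ccco1`, which bears C2 and C7.

What can you read off the drawing? In partner A the sulfur S1 sits between C9 and O8, and C9 carries a methyl group. In partner B the methylene end C2 is double-bonded to C7, and C7 carries a carbonyl group joined to a furan ring. Two new bonds form, C9-C2 and O8-C7, and the product holds a five-membered ring of C9, S1, O8, C7 and C2.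

What would somebody with only this drawing say? The forecaster reasoned that the furoyl group would draw electron density out of the alkene and leave C2 as the electrophilic site. It expected C9 to be the nucleophilic end of the dipole. The forecaster judged O8 to be a hard, weakly nucleophilic end and C7 to be the less electrophilic carbon. That should leave O8-C7 long at the transition state, with C9-C2 the shorter contact. The forecaster guessed a distance for each bond on those lines. The forecaster thought the sulfine would be a modest dipole. It reasoned that closing a cyclic arrangement would carry an entropic cost. The forecaster guessed a free energy barrier above the complex of the two partners from these points. The forecaster concluded that one moderately advanced bond and one long bond would put the transition state in the central region of the path.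

Now to the calculation. What stands at the top of the path? The optimised saddle point has a single imaginary frequency of 411i cm-1, and the path has a single stage. This is the exo approach, with the carbonyl group of partner B s-cis to the C2-C7 double bond and the reacting atoms in a ring of five atoms.

How long is the carbon-carbon contact there? The structure has a C9-C2 distance of 2.05 Å at the transition state. The forecast of 2.22 Å for C9-C2 came out 0.17 Å too long. The same contact ends with a C9-C2 distance of 1.54 Å at the product end of the path. And the oxygen contact? The saddle point has an O8-C7 distance of 2.35 Å at the transition state. On the oxygen end of the ring, the forecast of 2.55 Å for O8-C7 came out 0.20 Å too long. This contact ends with an O8-C7 distance of 1.42 Å at the product end of the path.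

How far have the bonds come by then? By bond order is meant the Wiberg bond order in the IAO basis, by charge the IAO charge, at B3LYP-D3(BJ)/def2-SVP. The two new bonds show C9-C2 with a bond order of 0.48 at the transition state and O8-C7 with a bond order of 0.25. Three bonds already present in the partners show C9-S1 with a bond order of 1.26, C2-C7 with a bond order of 1.46 and S1-O8 with a bond order of 1.19. C9-C2 is further along than O8-C7 at the transition state, and along the path C9-C2 changes before O8-C7. In the imaginary mode, C9-C2 makes up 83% of the stretching of the two forming bonds in the imaginary mode, and O8-C7 makes up 17% of the stretching of the two forming bonds in the imaginary mode. The saddle point carries a synchronicity of 0.69 at the transition state. C9-C2 has covered 47% of the way to its product bond order at the transition state, and O8-C7 has covered 25% of the way to its product bond order. On average the two forming bonds stand at 36% of their change in bond order. On the place of the saddle point along the path, the blind forecast that the transition state would be central does not hold: this is an early transition state.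

Now the energy. What follows is free energy (harmonic, 1 M) at M06-2X/def2-TZVP on geometries from B3LYP-D3(BJ)/def2-SVP in the gas phase wherever nothing else is named, with each barrier counted from the complex of the two partners. The two ends of the path are separated by a -22.3 kcal/mol reaction energy in free energy (harmonic, 1 M) between the minima at the two ends of the path at M06-2X/def2-TZVP//B3LYP-D3(BJ)/def2-SVP in the gas phase. What does it cost to distort the partners? The electronic distortion energy of partner B at B3LYP-D3(BJ)/def2-SVP in the gas phase, 8.1 kcal/mol, is smaller than that of partner A, 13.0 kcal/mol. Once distorted, the two partners meet with an electronic interaction energy of -17.9 kcal/mol between the two distorted partners at the transition state at B3LYP-D3(BJ)/def2-SVP in the gas phase. And how high is the barrier in free energy? Keeping the structures of the saddle point and of the minima on both sides as B3LYP-D3(BJ)/def2-SVP gave them, the barrier in free energy (harmonic, 1 M) above the complex of the two partners in the gas phase is 15.8 kcal/mol at B3LYP-D3(BJ)/def2-SVP, 15.5 kcal/mol at B3LYP-D3(BJ)/6-31G(d), 18.1 kcal/mol at M06-2X/6-31G(d), 19.1 kcal/mol at ωB97X-D/def2-SVP and 23.3 kcal/mol at M06-2X/def2-TZVP. The blind forecast of 23.5 kcal/mol for the barrier in free energy (harmonic, 1 M) above the complex of the two partners at M06-2X/def2-TZVP//B3LYP-D3(BJ)/def2-SVP in the gas phase came out 0.2 kcal/mol too high, which counts as a hit.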